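Notes to self, starting from the reacting atoms in `C[CH:6](O)/[N:5]=[CH:8]\[CH2:7]C>>C[C:6](O)=[N+:5]=[CH-:8].C[CH3:7]`. C6 carries a methyl group, a hydroxyl group and the hydrogen H6, and its fourth bond is a single bond to N5. A double bond joins N5 and C8. C8 carries one hydrogen and the C7 methylene, and C7 carries a methyl group, so C8 bears an ethyl group. The reactant `C[CH2:7]/[CH:8]=[N:5]\[CH:6](C)O` is one neutral open chain with five carbons, one nitrogen and one oxygen, and it has no ring and no formal charge anywhere. C6 and C7 are three bonds apart as drawn, linked through N5 and C8.

Steps of two public data sets, computed anew, with the same pattern of forming, breaking and order-changing bonds between the same elements make up its class.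

One molecule goes in and two come out. Two bonds break and one forms. H6 leaves C6 and ends up on C7: the C6-H6 bond breaks and the C7-H6 bond forms. The C7-C8 bond breaks in the same step, and this takes the whole ethyl group off C8. The C6-N5 bond rises to a double bond. The hydroxyl group and the methyl group on C6 stay where they are as drawn, and so does the methyl group on C7.

One product is ethane, `C[CH3:7]`, with C7 now a methyl carbon that holds the former H6. The other is `[CH-:8]=[N+:5]=[C:6](C)O`, a neutral open chain with two formal charges: N5 has a double bond on each side and a formal positive charge, and C8 is left with its one hydrogen and a formal negative charge.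

On geometries from B3LYP-D3(BJ)/def2-SVP throughout: electronic energies in the gas phase, with barriers from the minimum at the reactant end of the path. -0.5 kcal/mol: by so much this step's barrier moves from M06-2X/def2-TZVP, 96.0 kcal/mol, to ωB97M-V/def2-TZVP, 95.5 kcal/mol. The class's own record, 79 steps computed alike: a median move of +0.4 kcal/mol, eight of ten from -0.1 kcal/mol to +0.8 kcal/mol: this step lies under the lower end of that span. The class's median move, +0.4 kcal/mol, is small: what counts on a next step of this class computed alike is the allowance: the barrier at M06-2X/def2-TZVP with the median added came within 0.5 kcal/mol of the barrier at ωB97M-V/def2-TZVP in eight of ten or more of these steps. For this step the sum is 96.4 kcal/mol and the barrier at ωB97M-V/def2-TZVP 95.5 kcal/mol: 0.9 kcal/mol apart, outside the allowance; with nothing added the two barriers lie 0.5 kcal/mol apart; this step is one of the 79 steps counted.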